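Bonds to make in `C/[N+:5]([CH2-:4])=[CH:2]/c1ccc(F)cc1.[CH:3]#[CH:7]>>C[N:5]1[CH2:4][CH:7]=[CH:3][C@@H:2]1c1ccc(F)cc1`: C2-C3 forms, joining the aryl-bearing carbon of the charged partner to one ethyne carbon, and C4-C7 forms, joining its methylene end to the other ethyne carbon; no bond breaks outright, while C2-N5 drops to a single bond and C3-C7 drops to a double bond. The charged partner is an open chain running C2, N5, C4. N5 carries the formal plus charge and a methyl group, and it is double-bonded to C2. C4 is a methylene carbon with the formal minus charge, singly bonded to N5. C2 holds one hydrogen and a phenyl ring with fluorine para to the point of attachment. The other partner is ethyne: C3 and C7 each hold one hydrogen and are joined by a triple bond. The product is neutral and has a new five-membered ring of N5, C4, C7, C3 and C2. Its double bond lies between C3 and C7, each of which now bears one hydrogen and one new ring bond. C2 is now a stereocentre, drawn as a single configuration.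

This reaction's class has a card (a summary in numbers, counted over reactions of one class), which rests on 33 reactions of our own computing; each is, as drawn, a 1,3-dipolar cycloaddition of an azomethine ylide to an alkyne; they all pair an azomethine ylide with ethyne or a disubstituted alkyne; of each the card counts the path that takes the dipole in the form with the group on its substituted carbon end trans to its N-methyl group. The level is ωB97M-V/def2-TZVP//B3LYP-D3(BJ)/def2-SVP in the gas phase, the energies are electronic, and a barrier counts from the separated molecules. The card's barriers: median 1.2 kcal/mol; eight in ten from -4.0 kcal/mol to 3.3 kcal/mol; where a barrier bears a minus sign the saddle point lies below the separated molecules. On its own members, one left out at a time, the card's estimate errs by 2.0 kcal/mol on the mean and stays within two kcal/mol for 58% of them. Without this reaction in the count the card's median, its estimate, is 1.1 kcal/mol. Computed for this reaction itself, the barrier is 1.5 kcal/mol. This barrier lies inside the span in which eight of ten of the card's barriers lie. Estimate and calculation lie 0.4 kcal/mol apart, the estimate too low; on the mean the card errs by 2.0 kcal/mol, so this miss is the smaller. The two forming bonds go by length on the card: the shorter of each reaction with the shorter ones, the longer with the longer; at the saddle point, the shorter forming bond (C4-C7 here) spans 2.28 Å to 2.46 Å over the card's middle eight tenths, is estimated at 2.37 Å and calculated at 2.42 Å; the longer forming bond (C2-C3 here) spans 2.49 Å to 2.73 Å over the card's middle eight tenths, is estimated at 2.56 Å and calculated at 2.49 Å.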